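`ClC(Cl)(Cl)[C:8](=[NH:5])[O:4][CH2:9]/[CH:2]=[CH:3]/c1ccccn1`

Start with the left-hand structure, and look at the groups around the reacting atoms. C8 carries a trichloromethyl group, with a double bond to N5 and a single bond to O4. O4 is bonded to the methylene carbon C9, C9 to C2, and C2 is double-bonded to C3. C3 carries a pyridine ring, attached through the carbon next to the ring nitrogen. Here is the step: `ClC(Cl)(Cl)[C:8](=[NH:5])[O:4][CH2:9]/[CH:2]=[CH:3]/c1ccccn1>>ClC(Cl)(Cl)[C:8]([NH:5][C@@H:3](c1ccccn1)[CH:2]=[CH2:9])=[O:4]`. The step drawn here, read from left to right, is a [3,3]-sigmatropic rearrangement of an allylic imidate to an amide (the Overman type).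

What changes? N5-C3 forms and O4-C9 breaks. C8-O4 rises to a double bond and N5-C8 drops to a single bond. C9-C2 rises to a double bond and C2-C3 drops to a single bond. At the transition state the reacting atoms form a ring of six atoms, in a chair shape.

What would you forecast from the structures alone? The forecaster reasoned that ending as an amide should pay strongly, with a carbon-oxygen double bond and the nitrogen lone pair in amide conjugation. It expected a cost against that gain from losing the alkene's conjugation with the pyridine ring. The forecaster concluded that the reaction should run downhill. For the barrier, the forecaster argued that the trichloromethyl group would lower it by making the breaking carbon-oxygen bond weak and polarized. It expected the pyridine ring to stabilize positive character at C3.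

Energies are given in electronic energy at ωB97M-V/def2-TZVP//B3LYP-D3(BJ)/def2-SVP in the gas phase, unless something else is named, and a barrier is counted from the reactant at its lowest located minimum. How high is the saddle point? The calculation finds a barrier in electronic energy above the reactant at its lowest located minimum at ωB97M-V/def2-TZVP//B3LYP-D3(BJ)/def2-SVP in the gas phase that comes to 36.2 kcal/mol. The blind forecast of 26.0 kcal/mol for the barrier in electronic energy above the reactant at its lowest located minimum at ωB97M-V/def2-TZVP//B3LYP-D3(BJ)/def2-SVP in the gas phase came out 10.2 kcal/mol too low.

What does zero-point energy do? You get a barrier in electronic energy with zero-point energy above the reactant at its lowest located minimum at ωB97M-V/def2-TZVP//B3LYP-D3(BJ)/def2-SVP in the gas phase that comes to 34.5 kcal/mol. The enthalpy of activation is the enthalpy of the transition state minus the enthalpy of the reactant. For that quantity you have a barrier in enthalpy above the reactant at its lowest located minimum at ωB97M-V/def2-TZVP//B3LYP-D3(BJ)/def2-SVP in the gas phase that comes to 34.3 kcal/mol. Free energy comes next, with a barrier in free energy (harmonic, 1 atm) above the reactant at its lowest located minimum at ωB97M-V/def2-TZVP//B3LYP-D3(BJ)/def2-SVP in the gas phase that comes to 35.9 kcal/mol. Treat the low modes after Grimme and you arrive at a barrier in free energy (low modes after Grimme, 1 atm) above the reactant at its lowest located minimum at ωB97M-V/def2-TZVP//B3LYP-D3(BJ)/def2-SVP in the gas phase that comes to 35.3 kcal/mol. And the standard state? The harmonic treatment gives a barrier in free energy (harmonic, 1 M) above the reactant at its lowest located minimum at ωB97M-V/def2-TZVP//B3LYP-D3(BJ)/def2-SVP in the gas phase that comes to 35.9 kcal/mol. The Grimme treatment gives a barrier in free energy (low modes after Grimme, 1 M) above the reactant at its lowest located minimum at ωB97M-V/def2-TZVP//B3LYP-D3(BJ)/def2-SVP in the gas phase that comes to 35.3 kcal/mol.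

Where does the step lead? The path ends with a reaction energy of -12.9 kcal/mol in electronic energy between the minima at the two ends of the path at ωB97M-V/def2-TZVP//B3LYP-D3(BJ)/def2-SVP in the gas phase. You also have a reaction energy of -13.1 kcal/mol in electronic energy between the minima at the two ends of the path at B3LYP-D3(BJ)/def2-SVP in the gas phase. The relaxed molecules give a reaction energy of -16.8 kcal/mol in electronic energy between the separate, relaxed molecules of the two sides at ωB97M-V/def2-TZVP//B3LYP-D3(BJ)/def2-SVP in the gas phase. The blind forecast of -17.0 kcal/mol for the reaction energy in electronic energy between the separate, relaxed molecules of the two sides at ωB97M-V/def2-TZVP//B3LYP-D3(BJ)/def2-SVP in the gas phase came out 0.2 kcal/mol too low, which counts as a hit.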